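`Br[C:5]#[N+:3][O-:2].c1cncc([C:1]2=[CH:9]CCC2)c1`

We have two bonds to make on this board, C5-C1 and O2-C9, in the step `Br[C:5]#[N+:3][O-:2].c1cncc([C:1]2=[CH:9]CCC2)c1>>Br[C:5]1=[N:3][O:2][C@H:9]2CCC[C@@:1]12c1cccnc1`. The step drawn here, read from left to right, is a 1,3-dipolar cycloaddition of a nitrile oxide to an alkene. Partner A is `[O-:2][N+:3]#[C:5]Br`, which bears O2, N3 and C5, and partner B is `[CH:9]1=[C:1](c2cccnc2)CCC1`, which bears C1 and C9.

Let us read the left side with care. C5 carries the bromine and a triple bond to N3, and N3 carries O2 with its negative charge. C1 and C9 are the two ends of a double bond inside a five-membered carbon ring; C1 also bears the pyridine ring, and C9 bears one hydrogen. On the right, C5-N3 drops to a double bond and C1-C9 drops to a single bond. C5, N3, O2, C9 and C1 now make up a new ring of five atoms.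

What do we want to know? How long are the two new bonds at the saddle point, and how far has each come? The optimised structure has lengths of 2.30 Å for C5-C1 and 2.34 Å for O2-C9 at the transition state. For comparison, we take a C5-C1 distance of 1.52 Å at the product end of the path and an O2-C9 distance of 1.45 Å. By bond order is meant the Wiberg bond order in the IAO basis, by charge the IAO charge, at B3LYP-D3(BJ)/def2-SVP. The bond order of C5-C1 at the transition state, 0.24, and that of O2-C9, 0.21, are about the same, and the two forming bonds have made 24% of their change in bond order on average at the transition state. This is an early transition state. Along the path the bonds change in one stage.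

How do the two bonds share the motion across the saddle point? There we find a single imaginary frequency of 383i cm-1, and of the stretching of the two forming bonds in the imaginary mode, C5-C1 makes up 62%.

Which partner gives electrons? Partner B has given up 0.07 e of charge at the transition state, and partner A has taken up 0.07 e of charge at the transition state.

Now we turn to energies. The setting, unless another is named: electronic energy, ωB97M-V/def2-TZVP//B3LYP-D3(BJ)/def2-SVP, the gas phase, with a barrier measured from the complex of the two partners. What does it cost to bend each partner into shape? The electronic distortion energy of partner A at B3LYP-D3(BJ)/def2-SVP in the gas phase, 16.5 kcal/mol, is larger than that of partner B, 3.9 kcal/mol. Against those costs stands an electronic interaction energy of -16.8 kcal/mol between the two distorted partners at the transition state at B3LYP-D3(BJ)/def2-SVP in the gas phase.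

How high is the barrier? The calculation gives a 14.9 kcal/mol barrier in electronic energy above the complex of the two partners at ωB97M-V/def2-TZVP//B3LYP-D3(BJ)/def2-SVP in the gas phase. And where does the step end? It ends with a -52.1 kcal/mol reaction energy in electronic energy between the minima at the two ends of the path at ωB97M-V/def2-TZVP//B3LYP-D3(BJ)/def2-SVP in the gas phase.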